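I start with what is drawn. The diene is `O=[N+]([O-])/[CH:5]=[CH:1]/[CH:8]=[CH2:3]`. A nitro group sits on C5, at one end of the four-carbon chain. The other end, C3, is a plain methylene end. C1 and C8 lie between them. The partner is `O=C1OC(=O)[CH:6]=[CH:4]1`, a five-membered cyclic anhydride. Its ring alkene is C4-C6, and each of these two carbons is joined to a carbonyl group.

Now the product, `O=C1OC(=O)[C@@H:6]2[C@H:5]([N+](=O)[O-])[CH:1]=[CH:8][CH2:3][C@H:4]12`. I go through the bonds one at a time. C3-C4 forms. C5-C6 forms. C3-C8 drops to a single bond. C1-C5 drops to a single bond. C4-C6 drops to a single bond. C8-C1 rises to a double bond. At the saddle point the reacting atoms form a ring of six atoms, and the approach is endo. I commit to that as the step.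

The saddle point and the minima on both sides were optimised at B3LYP-D3(BJ)/def2-SVP. Every other level is a single point on those geometries. How high is the barrier at the geometry's own level? What does each of the other levels give for it? I fix the convention before any energy: barriers are counted from the separated molecules; unless something else is named they are given in electronic energy, in the gas phase, at B3LYP-D3(BJ)/def2-SVP.

For the geometry's own level I get a barrier in electronic energy above the separated molecules at B3LYP-D3(BJ)/def2-SVP in the gas phase that comes to 8.6 kcal/mol. The energy of the step is a reaction energy in electronic energy between the separate, relaxed molecules of the two sides at B3LYP-D3(BJ)/def2-SVP in the gas phase that comes to -44.3 kcal/mol.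

What is the dispersion term worth here? Taking the term out leaves a barrier in electronic energy above the separated molecules at B3LYP/def2-SVP//B3LYP-D3(BJ)/def2-SVP in the gas phase that comes to 20.5 kcal/mol. Stated as a shift, at B3LYP-D3(BJ)/def2-SVP, in electronic energy, the D3(BJ) dispersion term lowers the barrier, counted from the separated molecules, by 11.8 kcal/mol.

Next I keep the dispersion term and change the basis set. On the same geometries I find a barrier in electronic energy above the separated molecules at B3LYP-D3(BJ)/6-31G(d)//B3LYP-D3(BJ)/def2-SVP in the gas phase that comes to 8.9 kcal/mol. Against the starting level, in electronic energy in the gas phase, the change from B3LYP-D3(BJ)/def2-SVP to B3LYP-D3(BJ)/6-31G(d)//B3LYP-D3(BJ)/def2-SVP moves the barrier, counted from the separated molecules, by 0.3 kcal/mol, which counts as about the same.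

Now the two levels that begin with the same functional name. One of them returns a barrier in electronic energy above the separated molecules at M06-2X/6-311+G(d,p)//B3LYP-D3(BJ)/def2-SVP in the gas phase that comes to 12.7 kcal/mol. Here in electronic energy in the gas phase, the change from B3LYP-D3(BJ)/def2-SVP to M06-2X/6-311+G(d,p)//B3LYP-D3(BJ)/def2-SVP raises the barrier, counted from the separated molecules, by 4.1 kcal/mol. Its sister level has a barrier in electronic energy above the separated molecules at M06-2X/def2-TZVP//B3LYP-D3(BJ)/def2-SVP in the gas phase that comes to 15.3 kcal/mol. For that one, in electronic energy in the gas phase, the change from B3LYP-D3(BJ)/def2-SVP to M06-2X/def2-TZVP//B3LYP-D3(BJ)/def2-SVP raises the barrier, counted from the separated molecules, by 6.7 kcal/mol.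

One level remains. It comes out with a barrier in electronic energy above the separated molecules at ωB97X-D/6-311+G(d,p)//B3LYP-D3(BJ)/def2-SVP in the gas phase that comes to 15.8 kcal/mol. As for its shift, in electronic energy in the gas phase, the change from B3LYP-D3(BJ)/def2-SVP to ωB97X-D/6-311+G(d,p)//B3LYP-D3(BJ)/def2-SVP raises the barrier, counted from the separated molecules, by 7.2 kcal/mol.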